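`CS[C@@H]1C[C@@H:8]2[CH:1]=[CH:2][C@H:9]1[C:4](=O)[O:5]2`

C8 carries O5 and C9 carries the carbonyl carbon C4. C4 and O5 are bonded to each other, so a lactone bridge spans C8 and C9. A second bridge is the double bond between C1 and C2. The third bridge holds a methylene carbon next to C8 and a carbon with a methylthio group next to C9. I write the step down: `CS[C@@H]1C[C@@H:8]2[CH:1]=[CH:2][C@H:9]1[C:4](=O)[O:5]2>>O=[C:4]=[O:5].CS[C@@H]1C[CH:8]=[CH:1][CH:2]=[CH:9]1`. As drawn, from left to right, this step is a retro-Diels-Alder loss of carbon dioxide from the bicyclic adduct of a 2-pyrone and an alkene. I see two bonds break, C9-C4 and C8-O5. C2-C1 drops to a single bond. C9-C2 and C1-C8 rise to double bonds. O5-C4 rises to a double bond, and carbon dioxide leaves.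

Now I ask what one would expect from these structures alone. The forecaster argued that a single cleavage would leave no stable closed-shell fragment, so the path should run in one concerted stage. The forecaster judged C8-O5 to be a polar and comparatively weak ester bond. C9-C4 was expected to lag as a nonpolar carbon-carbon bond. The forecaster concluded that C8-O5 would change ahead of C9-C4. The forecaster expected a strong driving force from carbon dioxide and the conjugated diene, and it judged that the transition state would be central. The forecaster reasoned that bridged lactones of this kind would need heating, and it guessed a barrier from that.

I turn to the calculation. Unless something else is named, barriers are counted from the minimum at the reactant end of the path and given in electronic energy, in the gas phase, at B3LYP-D3(BJ)/def2-SVP. The bond orders are of Wiberg's kind, in the IAO basis and the charges are IAO charges.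

Does the path run through one stage or several? The blind forecast that the path would run in one stage holds: the path runs in one stage. Where on the stretch does the saddle point stand? 49% of the stretch of the path in which the bonds change lies before the transition state. I look at C9-C4 and C8-O5 at that point: once 49% of the stretch of the path in which the bonds change lies behind, the electronic energy at B3LYP-D3(BJ)/def2-SVP in the gas phase has come to 29.5 kcal/mol above the minimum at the reactant end of the path; C9-C4 measures 1.77 Å (bond order 0.61), C8-O5 measures 2.17 Å (0.28). At the transition state, C8-O5 is further along than C9-C4. For the place of the saddle point on the way, the blind forecast that the transition state would be central holds: the two breaking bonds have made 52% of their change in bond order at the transition state, on average: by that measure (under 40% early, over 60% late) it is central; where it lies on the way, in per cent of the stretch, is another measure.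

Which bond changes first, C8-O5 or C9-C4? The blind forecast that C8-O5 would change before C9-C4 along the path holds: along the path C8-O5 changes before C9-C4. I want each bond's own midpoint as well. C8-O5 is half changed at 37% of the stretch of the path in which the bonds change, and C9-C4 is half changed at 59% of that stretch.

How high is the saddle point? The calculation gives a 36.5 kcal/mol barrier in electronic energy above the minimum at the reactant end of the path at ωB97M-V/def2-TZVP//B3LYP-D3(BJ)/def2-SVP in the gas phase. The path's own energies give a 29.5 kcal/mol barrier in electronic energy above the minimum at the reactant end of the path at B3LYP-D3(BJ)/def2-SVP in the gas phase. The blind forecast of 31.0 kcal/mol for the barrier in electronic energy above the minimum at the reactant end of the path at B3LYP-D3(BJ)/def2-SVP in the gas phase came out 1.5 kcal/mol too high, which counts as a hit.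

Then I check C9-C4 and C8-O5 again: once 98% of the stretch of the path in which the bonds change lies behind, the electronic energy at B3LYP-D3(BJ)/def2-SVP in the gas phase has come to 7.2 kcal/mol above the minimum at the reactant end of the path; C9-C4 measures 2.35 Å (bond order 0.09), C8-O5 measures 2.51 Å (0.02). The point at 98% of that stretch is not the path's end: its energy stands 19.4 kcal/mol above the minimum at the product end of the path. The step has a -12.2 kcal/mol reaction energy in electronic energy between the minima at the two ends of the path at B3LYP-D3(BJ)/def2-SVP in the gas phase.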